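The starting structure, `COc1cccc([C:7]2=[CH:8][C@@H:1]3O[C@H:3]2[CH:5]=[CH:2]3)c1`, is a bicyclic ether in which an oxygen bridge spans the two bridgehead carbons C1 and C3. Each bridgehead is also joined to two alkene carbons: C1 to C2 and C8, and C3 to C5 and C7. The two alkene pairs differ in what they carry. C2 and C5 each bear one hydrogen. C8 also bears one hydrogen, whereas C7, next to the bridgehead C3, carries the methoxyphenyl group. Each bridgehead is thus bonded to one carbon of each pair, and either pair can leave as an alkyne.

This gives a fork with two branches. On path 1, C1-C2 and C3-C5 break: `COc1cccc([C:7]2=[CH:8][C@@H:1]3O[C@H:3]2[CH:5]=[CH:2]3)c1>>COc1cccc(-[c:7]2[cH:8][cH:1]o[cH:3]2)c1.[CH:2]#[CH:5]`. The pair C2 and C5 leaves as acetylene, while the oxygen, C1, C8, C7 and C3 remain as a furan ring with the aryl group on C7. On this path C1-C8 and C7-C3 gain double-bond character, and C8-C7 drops to a single bond. On path 2, C1-C8 and C3-C7 break: `COc1cccc([C:7]2=[CH:8][C@@H:1]3O[C@H:3]2[CH:5]=[CH:2]3)c1>>COc1cccc([C:7]#[CH:8])c1.o1[cH:1][cH:2][cH:5][cH:3]1`. The pair C7 and C8 now leaves with the aryl group as an arylacetylene, and the oxygen, C1, C2, C5 and C3 remain as unsubstituted furan. On this path C1-C2 and C5-C3 gain double-bond character, and C2-C5 drops to a single bond.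

The forecaster reasoned that the gain from forming a furan would be shared by both paths. The forecaster judged that any difference would lie in what the aryl group does to the departing fragment. The forecaster argued that an aryl group on C7 would begin to conjugate with the nascent triple bond. On path 1 the aryl group was expected to be a spectator. The forecaster also reasoned that an aryl-substituted alkyne would be a better stabilized fragment than bare acetylene. The forecaster expected that path 2 would have the lower barrier.

Energies are given in electronic energy at ωB97M-V/def2-TZVP//B3LYP-D3(BJ)/def2-SVP in the gas phase, unless something else is named, and a barrier is counted from the reactant at its lowest located minimum. On the two barriers: the blind forecast that path 2 would have the lower barrier does not hold: the barrier in electronic energy above the reactant at its lowest located minimum at ωB97M-V/def2-TZVP//B3LYP-D3(BJ)/def2-SVP in the gas phase on path 1, 41.9 kcal/mol, and that on path 2, 41.9 kcal/mol, are about the same. The barrier in electronic energy above the reactant at its lowest located minimum at ωB97M-V/def2-TZVP//B3LYP-D3(BJ)/def2-SVP in the gas phase of path 2 and that of path 1 lie 0.0 kcal/mol apart, which counts as about the same. Path 2 and path 1 lie too close to name a winner.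

The two saddle points can still be compared in their structure. By bond order is meant the Wiberg bond order in the IAO basis, by charge the IAO charge, at B3LYP-D3(BJ)/def2-SVP. How far along the way from reactant to products does each stand? The transition state is central in both paths. How evenly does each path share the change among its bonds? The synchronicity at the transition state of path 2, 0.82, is smaller than that at the transition state of path 1, 0.95.

Path 2 has one breaking bond at the aryl-bearing carbon and one at its neighbour in the departing pair, and these two can be set against each other. For this pair of bonds, C3-C7 is further along than C1-C8 at the transition state of path 2. Across the breaking bonds and the two bridgeheads, the two paths are about the same in the mean share of their change in bond order that the two breaking bonds have made, the charge on C1 and the charge on C3, all at the transition state.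

The departing carbons are the next place to look. Path 1 shows C5 with a charge of -0.21 e at the transition state of path 1 and C2 with a charge of -0.22 e. Path 2 shows C7 with a charge of -0.05 e at the transition state of path 2 and C8 with a charge of -0.21 e.

The product sides also differ: the aryl furan beside acetylene on path 1, and furan beside the arylacetylene on path 2. The reaction energy in electronic energy between the separate, relaxed molecules of the two sides at ωB97M-V/def2-TZVP//B3LYP-D3(BJ)/def2-SVP in the gas phase on path 2, 14.2 kcal/mol, is lower than that on path 1, 16.6 kcal/mol. A final comparison comes from the level used for the geometries: the barrier in electronic energy above the reactant at its lowest located minimum at B3LYP-D3(BJ)/def2-SVP in the gas phase on path 2, 35.5 kcal/mol, is lower than that on path 1, 37.2 kcal/mol.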